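Groups at the reacting atoms, straight off the drawing: `N#Cc1ccc(-[n:3]2[n:1][n:8][c:5](C(F)(F)F)[n:4]2)cc1>>N#Cc1ccc([N-:3][N+:4]#[C:5]C(F)(F)F)cc1.[N:1]#[N:8]`. The step drawn here, read from left to right, is a loss of dinitrogen from a 2,5-disubstituted tetrazole to a nitrile imine. The reactant's heterocycle is a five-membered ring of four nitrogens and one carbon. Going round it, the atoms run N3, N1, N8, C5, N4 and back to N3. N3 carries the aryl group, a benzene ring with a cyano group para to the tetrazole. C5 carries the trifluoromethyl group as its one substituent. N1, N8 and N4 carry no substituent; each is bonded to its two ring neighbours alone. The aryl group and the trifluoromethyl group therefore sit on the two ring atoms that flank N4. On the other side of the ring, N1 and N8 form the link between N3 and C5.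

Two bonds break. C5-N8 breaks, and N3-N1 breaks. These are the two ring bonds that tie the pair N1 and N8 to the rest of the ring, so that pair ends up as a separate molecule. N1 and N8 stay bonded to each other, now as the triple bond of dinitrogen on the right of the arrow. The other fragment keeps N3, N4 and C5 in one open chain, with the aryl group on one end and the trifluoromethyl group on the other. In that chain, C5-N4 is drawn as a triple bond. N4 bears a formal positive charge and N3 a formal negative charge, and C5 is bonded to N4 and the trifluoromethyl group alone. The benzene ring and the cyano group are untouched. Both products are neutral overall.

Both barriers count from the reactant at its lowest located minimum, at B3LYP-D3(BJ)/def2-SVP, with geometries and harmonic frequencies of that level, as an ideal gas at 298.15 K and 1 atm; in this class one molecule passes through the saddle point. The Gibbs free energy of activation is the electronic barrier plus the changes in zero-point energy and thermal enthalpy, plus the entropy term, which is minus the temperature times the change in entropy. 38.4 kcal/mol in electronic energy, 34.2 kcal/mol in free energy: a correction of -4.2 kcal/mol. One molecule keeps its translation and nearly all its rotation: the entropy term alone comes to -1.3 kcal/mol. 197 reactions counted for the class: a median correction of -4.7 kcal/mol, four in five between -5.0 kcal/mol and -4.1 kcal/mol; here it lies inside that range. A margin of 0.6 kcal/mol around the electronic barrier less 4.7 kcal/mol took in at least four in five of these reactions: keep it for a further reaction. Here: 38.4 kcal/mol less 4.7 kcal/mol leaves 33.7 kcal/mol, against 34.2 kcal/mol computed: 0.5 kcal/mol apart, inside the margin.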